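The bonds to make and break can be read from `C[C:6](=[O:8])/[CH:1]=[C:2](/c1ccncc1)[CH3:3]>>C/[C:6]([OH:8])=[CH:1]/[C:2](c1ccncc1)=[CH2:3]`: H3-O8 forms and H3-C3 breaks. The step drawn here, read from left to right, is a [1,5] sigmatropic shift of hydrogen from a methyl group, cis to the carbonyl group, to the oxygen of an enone or enal, giving a dienol. The reactant is an enone. C6 is the carbonyl carbon: it carries O8, a methyl group and C1. C1 bears one hydrogen and is double-bonded to C2. C2 carries a pyridine ring, attached through the ring carbon opposite the nitrogen, and the methyl group C3. Of the three hydrogens on C3, H3 is the one that leaves. H3 passes from C3 to O8. In the chain between those two atoms, C3-C2 rises to a double bond, C2-C1 drops to a single bond, C1-C6 rises to a double bond and C6-O8 drops to a single bond. The product is a dienol: H3 is the hydroxyl hydrogen on O8, and C3 is a methylene end bearing two hydrogens. Every structure stays as optimised in the gas phase; a solvent model changes the energy alone; each barrier stands above the reactant at its lowest located minimum; one level serves throughout, B3LYP-D3(BJ)/def2-SVP, and the energies are electronic. For this step the calculation gives a barrier of 26.6 kcal/mol in the gas phase and of 28.1 kcal/mol in a conductor-like polarizable continuum model of acetonitrile: the change of medium shifts the barrier by +1.5 kcal/mol. In the class as counted, 169 steps, this change of medium moves the barrier by +1.1 kcal/mol in the median; +0.7 kcal/mol to +1.5 kcal/mol covers eight of ten steps; this step belongs to those counted and lies at the upper edge of that span. With a further step of the class in view, the barrier in the gas phase plus 1.1 kcal/mol serves as the estimate of the one in the conductor-like model of acetonitrile; the margin that goes with the estimate is 0.4 kcal/mol, the farthest that the span runs from its median; the margin takes up the spread of the shift: how near a continuum model comes to a real solvent is another matter. This step's barrier by the rule is 26.6 kcal/mol plus 1.1 kcal/mol, which is 27.7 kcal/mol, and the calculation in the conductor-like model of acetonitrile has 28.1 kcal/mol, a distance of 0.4 kcal/mol, inside the margin; with nothing added the gap would be 1.5 kcal/mol.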